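`C[C:5](=[CH2:8])[N-:2][N+:9]#[C:3]C(F)(F)F`

C3-C8 is the one bond we have to make, and as drawn we have no bond to break. Let us put the whole step on the board and see what else has to move: `C[C:5](=[CH2:8])[N-:2][N+:9]#[C:3]C(F)(F)F>>C[C:5]1=[N:2][N:9]=[C:3](C(F)(F)F)[CH2:8]1`.

As drawn, from left to right, this step is a 1,5-electrocyclisation of an N-vinyl nitrile imine.

We start on the left and walk along the chain, atom by atom. C5 carries a methyl group and stands in a double bond to C8, a methylene end. C5 also has a single bond to N2, and N2 bears the formal negative charge. N2 is singly bonded to N9, which bears the formal positive charge. N9 stands in a triple bond to C3, and C3 carries the trifluoromethyl group. The five atoms C8, C5, N2, N9 and C3 form an open chain, with C8 and C3 at its two termini.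

Now the right side. The drawing there has a five-membered ring and no formal charges. The drawn bonds around the new one change too. C5-C8 drops to a single bond. N2-C5 rises to a double bond. C3-N9 goes from a triple bond to a double bond.

For the energies we turn to the calculation. What follows is electronic energy at B3LYP-D3(BJ)/def2-SVP in the gas phase, with each barrier counted from the minimum at the reactant end of the path, wherever nothing else is named. Bond orders are Wiberg bond orders in the IAO basis. Our marker along the way is the distance between C3 and C8, with the bond order beside it. Along the path the bonds change in one stage.

We look at C3 and C8, the two termini of the chain. Once 2% of the stretch of the path in which the bonds change lies behind, the electronic energy at B3LYP-D3(BJ)/def2-SVP in the gas phase has come to 13.3 kcal/mol above the minimum at the reactant end of the path; C3-C8 measures 2.70 Å (bond order 0.13).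

Where does the transition state for closing C3-C8 lie? The transition state comes at 29% of the stretch of the path in which the bonds change.

How high is the barrier to making C3-C8? The path carries a barrier that comes to 17.2 kcal/mol in electronic energy above the minimum at the reactant end of the path at B3LYP-D3(BJ)/def2-SVP in the gas phase, alongside a barrier that comes to 14.3 kcal/mol in electronic energy above the minimum at the reactant end of the path at ωB97M-V/def2-TZVP//B3LYP-D3(BJ)/def2-SVP in the gas phase.

Where on the stretch does the change in C3-C8 reach its midpoint? C3-C8 is half changed at 48% of the stretch of the path in which the bonds change.

We return to C3 and C8 once more, at the close of the stretch. Once 100% of the stretch of the path in which the bonds change lies behind, the electronic energy at B3LYP-D3(BJ)/def2-SVP in the gas phase has come to 25.4 kcal/mol below the minimum at the reactant end of the path; C3-C8 measures 1.64 Å (bond order 0.97).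

The point at 100% of that stretch is not the path's end: its energy stands 18.2 kcal/mol above the minimum at the product end of the path. The calculation gives a -43.6 kcal/mol reaction energy in electronic energy between the minima at the two ends of the path at B3LYP-D3(BJ)/def2-SVP in the gas phase. With the geometries unchanged, a better level, ωB97M-V/def2-TZVP, gives this step a reaction energy of -55.2 kcal/mol.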